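In `C[N:3]=[N+:8]=[N-:6].Brc1ccc(C[C:2]#[CH:7])cc1>>C[n:3]1[n:8][n:6][c:2](Cc2ccc(Br)cc2)[cH:7]1`, a methyl group sits on N3, one end of the azide chain N3, N8, N6, and N6 at the other end carries no substituent. In the alkyne, C7 is the terminal carbon and bears a hydrogen, and C2 is the inner carbon and bears a methylene group that leads to a para-bromophenyl ring. Two bonds form, N3-C7 and N6-C2. The product holds N3, N8, N6, C2 and C7 in a five-membered ring, with the methyl group on N3, the hydrogen on C7 and the methylene group on C2. As drawn, from left to right, this step is a 1,3-dipolar cycloaddition of an azide to an alkyne. At the saddle point the reacting atoms form a ring of five atoms.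

The saddle point and the minima on both sides were optimised at B3LYP-D3(BJ)/def2-SVP in gas phase, and every other level named here is a single point on those structures. How high does the saddle point stand at the level of the optimisation, and what do the other levels give for the barrier and the reaction energy? For all that now comes, energies are given in electronic energy at B3LYP-D3(BJ)/def2-SVP in the gas phase and a barrier is counted from the separated molecules, unless something else is named. The calculation gives a barrier of 13.6 kcal/mol in electronic energy above the separated molecules at B3LYP-D3(BJ)/def2-SVP in the gas phase. For the step as a whole there is a reaction energy that comes to -77.0 kcal/mol in electronic energy between the separate, relaxed molecules of the two sides at B3LYP-D3(BJ)/def2-SVP in the gas phase.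

One single point keeps the basis set of the optimisation. What does it give for the barrier? It delivers a barrier of 13.5 kcal/mol in electronic energy above the separated molecules at PBE0-D3(BJ)/def2-SVP//B3LYP-D3(BJ)/def2-SVP in the gas phase. The step as a whole comes out with a reaction energy that comes to -86.6 kcal/mol in electronic energy between the separate, relaxed molecules of the two sides at PBE0-D3(BJ)/def2-SVP//B3LYP-D3(BJ)/def2-SVP in the gas phase. Going from B3LYP-D3(BJ)/def2-SVP to PBE0-D3(BJ)/def2-SVP//B3LYP-D3(BJ)/def2-SVP, in electronic energy in the gas phase, moves the barrier, counted from the separated molecules, by 0.1 kcal/mol: the two values count as about the same.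

The next two single points share a different basis set. The first of this pair yields a barrier of 18.4 kcal/mol in electronic energy above the separated molecules at B3LYP/6-31G(d)//B3LYP-D3(BJ)/def2-SVP in the gas phase. For the whole step it has a reaction energy that comes to -72.7 kcal/mol in electronic energy between the separate, relaxed molecules of the two sides at B3LYP/6-31G(d)//B3LYP-D3(BJ)/def2-SVP in the gas phase. Going from B3LYP-D3(BJ)/def2-SVP to B3LYP/6-31G(d)//B3LYP-D3(BJ)/def2-SVP, in electronic energy in the gas phase, raises the barrier, counted from the separated molecules, by 4.8 kcal/mol. The second of the pair yields a barrier of 17.8 kcal/mol in electronic energy above the separated molecules at M06-2X/6-31G(d)//B3LYP-D3(BJ)/def2-SVP in the gas phase. Its value for the whole step is a reaction energy that comes to -82.1 kcal/mol in electronic energy between the separate, relaxed molecules of the two sides at M06-2X/6-31G(d)//B3LYP-D3(BJ)/def2-SVP in the gas phase. Going from B3LYP-D3(BJ)/def2-SVP to M06-2X/6-31G(d)//B3LYP-D3(BJ)/def2-SVP, in electronic energy in the gas phase, raises the barrier, counted from the separated molecules, by 4.2 kcal/mol.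

Last come two single points that share yet another basis set. The single point at the first of them has a barrier of 19.7 kcal/mol in electronic energy above the separated molecules at ωB97M-V/def2-TZVP//B3LYP-D3(BJ)/def2-SVP in the gas phase. The whole step then stands at a reaction energy that comes to -76.7 kcal/mol in electronic energy between the separate, relaxed molecules of the two sides at ωB97M-V/def2-TZVP//B3LYP-D3(BJ)/def2-SVP in the gas phase. Going from B3LYP-D3(BJ)/def2-SVP to ωB97M-V/def2-TZVP//B3LYP-D3(BJ)/def2-SVP, in electronic energy in the gas phase, raises the barrier, counted from the separated molecules, by 6.1 kcal/mol. The final single point has a barrier of 21.8 kcal/mol in electronic energy above the separated molecules at ωB97X-D/def2-TZVP//B3LYP-D3(BJ)/def2-SVP in the gas phase. With it comes a reaction energy that comes to -75.5 kcal/mol in electronic energy between the separate, relaxed molecules of the two sides at ωB97X-D/def2-TZVP//B3LYP-D3(BJ)/def2-SVP in the gas phase. Going from B3LYP-D3(BJ)/def2-SVP to ωB97X-D/def2-TZVP//B3LYP-D3(BJ)/def2-SVP, in electronic energy in the gas phase, raises the barrier, counted from the separated molecules, by 8.2 kcal/mol.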